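Which groups sit on the reacting atoms in `C/[N:7]=[N+:9](\C)[N-:5]C(=O)C(F)(F)F.C/[CH:6]=[CH:1]\C>>C[N:7]1[N:9](C)[N:5](C(=O)C(F)(F)F)[C@H:1](C)[C@@H:6]1C`? N7 and N9 each carry a methyl group, N5 carries the trifluoroacetyl group, and C1 and C6 each carry one methyl group.

What must change? N7-C6 forms and N5-C1 forms, and the new ring holds five atoms. N7-N9 drops to a single bond. C6-C1 drops to a single bond. As drawn, from left to right, this step is a 1,3-dipolar cycloaddition of an azimine to an alkene.

What should the structures lead one to anticipate? One would expect the trifluoroacetyl group to spread the negative charge of N5 into the carbonyl and make N5 a less eager nucleophilic end. The forecaster judged that an alkene with only two methyl groups would be a poor partner for such a dipole. The forecaster concluded that the barrier would be typical of an unactivated alkene with a heteroatom-rich dipole. The forecaster reasoned that the step would run downhill because two strong carbon-nitrogen sigma bonds would replace two pi bonds. The forecaster expected the three adjacent nitrogens and the lost conjugation at the carbonyl to hold the energy release back.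

How high is the barrier? The level is ωB97M-V/def2-TZVP//B3LYP-D3(BJ)/def2-SVP in the gas phase and the energies are given in electronic energy, unless something else is named; a barrier is counted from the separated molecules. This step's numbers are for its endo transition state. The calculation finds a barrier of 13.4 kcal/mol in electronic energy above the separated molecules at ωB97M-V/def2-TZVP//B3LYP-D3(BJ)/def2-SVP in the gas phase. For this climb, the blind forecast of 23.0 kcal/mol for the barrier in electronic energy above the separated molecules at ωB97M-V/def2-TZVP//B3LYP-D3(BJ)/def2-SVP in the gas phase was 9.6 kcal/mol too high.

What happens when the kind of energy changes? With zero-point energy the saddle point stands at a barrier of 14.9 kcal/mol in electronic energy with zero-point energy above the separated molecules at ωB97M-V/def2-TZVP//B3LYP-D3(BJ)/def2-SVP in the gas phase. The enthalpy of activation is the heat taken up at constant pressure in going from the separated molecules to the saddle point. Here the step has a barrier of 14.1 kcal/mol in enthalpy above the separated molecules at ωB97M-V/def2-TZVP//B3LYP-D3(BJ)/def2-SVP in the gas phase. Free energy comes next, and the harmonic treatment yields a barrier of 28.5 kcal/mol in free energy (harmonic, 1 atm) above the separated molecules at ωB97M-V/def2-TZVP//B3LYP-D3(BJ)/def2-SVP in the gas phase. The low modes after Grimme lead to a barrier of 28.7 kcal/mol in free energy (low modes after Grimme, 1 atm) above the separated molecules at ωB97M-V/def2-TZVP//B3LYP-D3(BJ)/def2-SVP in the gas phase. The other standard state brings a barrier of 26.6 kcal/mol in free energy (harmonic, 1 M) above the separated molecules at ωB97M-V/def2-TZVP//B3LYP-D3(BJ)/def2-SVP in the gas phase. Its counterpart with the low modes after Grimme is a barrier of 26.8 kcal/mol in free energy (low modes after Grimme, 1 M) above the separated molecules at ωB97M-V/def2-TZVP//B3LYP-D3(BJ)/def2-SVP in the gas phase.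

What do other levels make of the same geometries? With the saddle point and the minima on both sides kept as optimised at B3LYP-D3(BJ)/def2-SVP, the barrier in electronic energy above the separated molecules in the gas phase comes to 5.8 kcal/mol at B3LYP-D3(BJ)/def2-SVP, 14.7 kcal/mol at M06-2X/def2-TZVP, 11.2 kcal/mol at PBE0-D3(BJ)/def2-TZVP, 8.8 kcal/mol at ωB97X-D/def2-SVP and 13.4 kcal/mol at ωB97M-V/def2-TZVP. Level by level, in electronic energy in the gas phase, the change from B3LYP-D3(BJ)/def2-SVP to M06-2X/def2-TZVP//B3LYP-D3(BJ)/def2-SVP raises the barrier, counted from the separated molecules, by 8.9 kcal/mol. In the same way, in electronic energy in the gas phase, the change from B3LYP-D3(BJ)/def2-SVP to PBE0-D3(BJ)/def2-TZVP//B3LYP-D3(BJ)/def2-SVP raises the barrier, counted from the separated molecules, by 5.5 kcal/mol. Last, in electronic energy in the gas phase, the change from B3LYP-D3(BJ)/def2-SVP to ωB97X-D/def2-SVP//B3LYP-D3(BJ)/def2-SVP raises the barrier, counted from the separated molecules, by 3.0 kcal/mol.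

Where does the step lead? The path has a reaction energy in electronic energy between the minima at the two ends of the path at ωB97M-V/def2-TZVP//B3LYP-D3(BJ)/def2-SVP in the gas phase that comes to -37.0 kcal/mol. It also has a reaction energy in electronic energy between the minima at the two ends of the path at B3LYP-D3(BJ)/def2-SVP in the gas phase that comes to -33.7 kcal/mol. The step shows a reaction energy in electronic energy between the separate, relaxed molecules of the two sides at ωB97M-V/def2-TZVP//B3LYP-D3(BJ)/def2-SVP in the gas phase that comes to -43.9 kcal/mol. The blind forecast of -31.0 kcal/mol for the reaction energy in electronic energy between the separate, relaxed molecules of the two sides at ωB97M-V/def2-TZVP//B3LYP-D3(BJ)/def2-SVP in the gas phase was 12.9 kcal/mol too high.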